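The question is how high the barrier is for the step `c1cccc([C@]2(Oc3c(C(=O)[C:9]2=[CH2:3])cccc3)c2ccncc2)c1.F[C:5](F)F>>c1c2c(ccc1)O[C@]([C:9]([CH2:3][C:5](F)(F)F)C2=O)(c1ccncc1)c1ccccc1` and how long the forming C3-C5 bond is at its transition state.

As drawn, C3 is a methylene carbon joined by a double bond to the ring carbon C9. C9 also bears the ring ketone carbon and a ring carbon that carries a phenyl group, a pyridyl group and the ring oxygen. C5 is the radical carbon and bears three fluorine atoms. The bond C3-C5 forms, and C3-C9 falls to a single bond. The drawing shows an attack of a carbon radical on the methylene end of an alkene that bears a carbonyl group.

The forecaster pictured the trifluoromethyl radical as reactive and strongly electrophilic. It reasoned that the unpaired electron would land on C9 and give a stabilised radical. It expected a strongly exothermic step and therefore an early transition state. The forecaster argued that the ketone would make the alkene somewhat poorer for an electrophilic radical, at only a small cost. It reasoned that contacts with the aromatic rings would be partly given up at the transition state, and that soft modes would stiffen there. From these points the forecaster inferred a free energy barrier and a length for C3-C5 in the transition state.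

The drawn double bond appears as C3-C9 at 1.32 Å at the reactant end of the path. The calculation places C3-C5 at 2.48 Å at the transition state, with C3-C9 measuring 1.34 Å at the transition state. The forecast of 2.40 Å for C3-C5 was 0.08 Å too short. The radical formed carries a C3-C5 distance of 1.52 Å at the path's product end and C3-C9 at 1.49 Å at the path's product end.

For the energies, gas-phase free energy (low modes after Grimme, at 298 K and 1 atm) is meant, counted from the two partners' complex. OrbMol v2 (a neural network potential) gave both energies and geometries. The step faces a 3.3 kcal/mol barrier. The blind forecast of 4.0 kcal/mol for the barrier was 0.7 kcal/mol too high. The balance of the step is a reaction energy of -36.6 kcal/mol, from one end of the path to the other. The barrier starts from a single conformer and arrangement of the partners, and a lower one may exist. The potential aims to copy ωB97M-V in def2-TZVPD.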